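A: For `c1ccc([N+:4](=[CH2:7])[O-:8])cc1.FC(F)(F)OC[C:3]#[CH:5]>>FC(F)(F)OC[C:3]1=[CH:5][O:8][N:4](c2ccccc2)[CH2:7]1`, how high is the barrier, and how far does that number differ from one level of theory to another?

B: Let us start with the bonds. C7-C3 and O8-C5 are the two new bonds, and nothing has to break outright. Now look at the left side of the arrow. C7 is a methylene carbon joined by a double bond to N4. N4 carries the phenyl ring and a formal positive charge, and O8, bonded to N4, carries a formal negative charge. In the other molecule, C3 and C5 share a triple bond. C5 is the terminal carbon with its hydrogen, and C3 bears the methylene group that holds the trifluoromethoxy group. On the right side of the arrow, C7-N4 drops to a single bond and C3-C5 stands as a double bond. The atoms C3, C5, O8, N4 and C7 close a ring of five atoms, and the formal charges are gone. As drawn, from left to right, this step is a 1,3-dipolar cycloaddition of a nitrone to an alkyne.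

Between the two sides lies one saddle point, where the reacting atoms form a ring of five atoms. That saddle point and the minima on both sides were optimised at B3LYP-D3(BJ)/def2-SVP, and every other level here is a single point on those geometries. How high does the saddle point stand above the separated molecules? How far does the barrier differ at each of the other levels? The level is B3LYP-D3(BJ)/def2-SVP in the gas phase, the energies are given in electronic energy and a barrier is counted from the separated molecules, unless something else is named.

Take the shifts ahead of the barriers. Start with ωB97X-D/def2-SVP, which shares its basis set with the geometry's own level: with B3LYP-D3(BJ)/def2-SVP as the reference, ωB97X-D/def2-SVP//B3LYP-D3(BJ)/def2-SVP gives a barrier, counted from the separated molecules, that is 2.8 kcal/mol higher, in electronic energy in the gas phase. Now keep that functional and change the basis set: with B3LYP-D3(BJ)/def2-SVP as the reference, ωB97X-D/6-311+G(d,p)//B3LYP-D3(BJ)/def2-SVP gives a barrier, counted from the separated molecules, that is 5.5 kcal/mol higher, in electronic energy in the gas phase. Then comes a different functional with a basis set of its own: with B3LYP-D3(BJ)/def2-SVP as the reference, M06-2X/6-31G(d)//B3LYP-D3(BJ)/def2-SVP gives a barrier, counted from the separated molecules, that is 2.4 kcal/mol higher, in electronic energy in the gas phase.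

Now the barriers themselves, in the same order. The calculation assigns the step a barrier of 3.7 kcal/mol at B3LYP-D3(BJ)/def2-SVP in the gas phase, in electronic energy, above the separated molecules. The single point after it gives the step a barrier of 6.5 kcal/mol at ωB97X-D/def2-SVP//B3LYP-D3(BJ)/def2-SVP in the gas phase, in electronic energy, above the separated molecules. The step then carries a barrier of 9.2 kcal/mol at ωB97X-D/6-311+G(d,p)//B3LYP-D3(BJ)/def2-SVP in the gas phase, in electronic energy, above the separated molecules. Last of the four comes a barrier of 6.1 kcal/mol at M06-2X/6-31G(d)//B3LYP-D3(BJ)/def2-SVP in the gas phase, in electronic energy, above the separated molecules.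

What about the far end of the path, where the two molecules have become the ring? Here the step has a -58.4 kcal/mol reaction energy at B3LYP-D3(BJ)/def2-SVP in the gas phase, in electronic energy, between the separate, relaxed molecules of the two sides. Then comes a -63.5 kcal/mol reaction energy at ωB97X-D/def2-SVP//B3LYP-D3(BJ)/def2-SVP in the gas phase, in electronic energy, between the separate, relaxed molecules of the two sides. The third entry is a -55.8 kcal/mol reaction energy at ωB97X-D/6-311+G(d,p)//B3LYP-D3(BJ)/def2-SVP in the gas phase, in electronic energy, between the separate, relaxed molecules of the two sides. The fourth is a -61.6 kcal/mol reaction energy at M06-2X/6-31G(d)//B3LYP-D3(BJ)/def2-SVP in the gas phase, in electronic energy, between the separate, relaxed molecules of the two sides.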